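The question is what the barrier of the exo cycloaddition between an ethyl-substituted cyclopentadiene and an aldehyde does when the fluorine on the aldehyde's side chain is replaced by a difluoromethyl group.

The diene is `CC[C:9]1=[CH:8][CH:3]=[CH:1]C1`. Its ethyl group sits on C9, one end of the diene, while C1, the other end, bears a hydrogen and the ring methylene. The aldehyde is `FC(F)C[CH:5]=[O:6]` in the difluoromethyl member and `FC[CH:5]=[O:6]` in the fluoro member. In both, C5 is the aldehyde carbon, bearing a hydrogen, a methylene carbon and O6. The reaction, drawn for the difluoromethyl member, is `CC[C:9]1=[CH:8][CH:3]=[CH:1]C1.FC(F)C[CH:5]=[O:6]>>CC[C@@:9]12C[C@@H:1]([CH:3]=[CH:8]1)[C@H:5](CC(F)F)[O:6]2`. C1-C5 forms and C9-O6 forms. C8-C9 drops to a single bond, C1-C3 drops to a single bond, C5-O6 drops to a single bond and C3-C8 rises to a double bond.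

The change sits on the methylene carbon next to C5. That carbon bears a fluorine in the fluoro member and a difluoromethyl group in the difluoromethyl member. The group itself stands on no atom that gains or loses a bond.

From the structures the forecaster reasoned that an aldehyde would be a poor partner unless its carbonyl were made electron-poor. It reasoned that the ethyl-bearing diene would donate into the empty carbonyl orbital. It mistakenly reasoned that two fluorines should withdraw electron density through the bonds more strongly than one here, so that the difluoromethyl aldehyde should be the more electrophilic partner; in fact those fluorines stand further from the carbonyl and pull on it less than the single fluorine does. The forecaster expected the lower barrier for the difluoromethyl member. It guessed a definite gap between the two barriers as well.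

Unless something else is named, an energy here is an electronic energy at ωB97M-V/def2-TZVP on geometries from B3LYP-D3(BJ)/def2-SVP in the gas phase and a barrier is counted from the separated molecules. On the direction of the effect, the blind forecast that the difluoromethyl member would have the lower barrier does not hold: the barrier in electronic energy above the separated molecules at ωB97M-V/def2-TZVP//B3LYP-D3(BJ)/def2-SVP in the gas phase for the difluoromethyl member, 16.2 kcal/mol, is higher than that for the fluoro member, 15.0 kcal/mol. The blind forecast of 1.2 kcal/mol for the gap by which the difluoromethyl member would lie below the other, both barriers taken in electronic energy above the separated molecules at ωB97M-V/def2-TZVP//B3LYP-D3(BJ)/def2-SVP in the gas phase, came out 2.4 kcal/mol too large. Between the two members, the barrier in electronic energy above the separated molecules at ωB97M-V/def2-TZVP//B3LYP-D3(BJ)/def2-SVP in the gas phase of the difluoromethyl member lies 1.2 kcal/mol above that of the fluoro member.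

Now the two transition states. By bond order is meant the Wiberg bond order in the IAO basis, by charge the IAO charge, at B3LYP-D3(BJ)/def2-SVP. The bond to ask about is C1-C5: its end C5 stands next to the methylene carbon that carries the change. Then comes C9-O6, which starts from the oxygen of the same carbonyl. At the transition state of the difluoromethyl member, C1-C5 is further along than C9-O6, and at the transition state of the fluoro member, C9-O6 is less advanced than C1-C5. Along the path, the transition state is central in both members. The two members are about the same in the mean share of their change in bond order that the two forming bonds have made, the charge on C1, the charge on C9, the charge on C5, the charge on O6 and the synchronicity, all at the transition state.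

At the end of the step, the reaction energy in electronic energy between the separate, relaxed molecules of the two sides at ωB97M-V/def2-TZVP//B3LYP-D3(BJ)/def2-SVP in the gas phase for the fluoro member, -17.0 kcal/mol, and that for the difluoromethyl member, -16.6 kcal/mol, are about the same. Finally, with the method that supplied the geometries, the barrier in electronic energy above the separated molecules at B3LYP-D3(BJ)/def2-SVP in the gas phase for the difluoromethyl member, 13.0 kcal/mol, is higher than that for the fluoro member, 10.7 kcal/mol.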